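`C=CC(=O)OC[CH:2]=[CH2:5].C[C:1](=[O:9])[O:10][OH:6]`

Three bonds have to be made, C5-O6, C2-O6 and H6-O9, and two have to be broken, O6-H6 and O6-O10, in the reaction `C=CC(=O)OC[CH:2]=[CH2:5].C[C:1](=[O:9])[O:10][OH:6]>>C=CC(=O)OC[C@@H:2]1[CH2:5][O:6]1.C[C:1]([OH:9])=[O:10]`. The ester `[CH2:5]=[CH:2]COC(=O)C=C` holds two carbon-carbon double bonds: one in the acrylate part, attached to the carbonyl carbon, and one at the end of the allyl chain. The second of these carries the labels C2 and C5. C2 bears the methylene group that leads to the ester oxygen, and C5 is the terminal methylene end. The acrylate part carries no labels and passes unchanged into the product `C=CC(=O)OC[C@@H:2]1[CH2:5][O:6]1`. The peroxy acid `C[C:1](=[O:9])[O:10][OH:6]` supplies the oxygen. Its chain runs from the methyl group to C1, which holds O9 by a double bond and O10 by a single bond; O10 is joined to O6, and O6 holds H6. O6 is the atom handed over: O6-O10 breaks, and C5-O6 and C2-O6 form, so O6 bridges C2 and C5. C5-C2 drops to a single bond. The drawn product contains a three-membered ring of two carbon atoms and one oxygen atom, an epoxide. H6 remains with the acid fragment: O6-H6 breaks and H6-O9 forms. C1-O9 drops to a single bond and O10-C1 rises to a double bond, which turns O9 into the hydroxyl oxygen and O10 into the carbonyl oxygen of acetic acid `C[C:1](=[O:10])[OH:9]`. All of these changes belong to a single step with one saddle point between the complex of the two molecules and the products. Each number in a solvent rests on single points at the gas-phase geometries, in electronic energy at B3LYP-D3(BJ)/def2-SVP, and is set against the gas phase; the barrier is counted from the complex of the two partners; up to 0.5 kcal/mol counts as about the same. The calculation gives the transfer of O6 onto C2 and C5 a barrier of 22.7 kcal/mol in the gas phase. For acetonitrile, the conductor-like model lowers the barrier by 3.9 kcal/mol; SMD lowers it by 3.0 kcal/mol. For toluene, the conductor-like model lowers the barrier by 2.0 kcal/mol; SMD lowers it by 1.4 kcal/mol. Acetonitrile leaves the barrier 1.9 kcal/mol below where toluene leaves it, both in the conductor-like model. The charges are IAO charges. The named atoms are C2 and C5 of the allyl double bond and C1, O9, O10, O6 and H6 of the peroxy acid: at them C5-O6, C2-O6 and H6-O9 form, O6-H6 and O6-O10 break, C5-C2 and C1-O9 drop to single bonds, and O10-C1 rises to a double bond. At the transition state the named atoms bear about as much charge, signs aside, as at the reactant end of the path. Take 100 steps computed alike whose named atoms bear about as much charge, signs aside, at the transition state: acetonitrile in the conductor-like model lowers the barrier in 51 of them, leaves it about the same in 33 and raises it in 16; this step is among the 51 with the lower barrier; in SMD acetonitrile lowers this step's barrier.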